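The same two molecules stand at the start of both paths: `C[N-:3][N+:6]#[C:7]C(F)(F)F` and `C/[CH:5]=[CH:8]\C1OCCO1`. One holds a chain of three atoms, with N3 bearing a methyl group and a negative formal charge, N6 in the middle bearing a positive formal charge, and C7 bearing the trifluoromethyl group. The other holds a double bond between two carbons: C5 bears a methyl group and C8 bears a dioxolane ring. The two ends of the chain have to meet the two carbons of the double bond, and there are two ways to pair them.

Path 1 joins C7 to C5 and N3 to C8: `C[N-:3][N+:6]#[C:7]C(F)(F)F.C/[CH:5]=[CH:8]\C1OCCO1>>C[N:3]1[N:6]=[C:7](C(F)(F)F)[C@@H:5](C)[C@H:8]1C1OCCO1`. Path 2 swaps the partners and joins C7 to C8 and N3 to C5: `C[N-:3][N+:6]#[C:7]C(F)(F)F.C/[CH:5]=[CH:8]\C1OCCO1>>C[N:3]1[N:6]=[C:7](C(F)(F)F)[C@H:8](C2OCCO2)[C@@H:5]1C`. Each path forms two bonds, and each closes a five-membered ring from N3, N6, C7, C5 and C8. The rings differ in where the groups stand. In the ring of path 1, the carbon with the dioxolane ring is bonded to N3, and the carbon with the methyl group is bonded to C7. In the ring of path 2, the carbon with the dioxolane ring is bonded to C7, and the carbon with the methyl group is bonded to N3. C7-N6, drawn triple in the starting molecule, is drawn double in both rings. The bonds of the dioxolane ring are drawn alike on both sides.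

This fork leaves several questions open. How high is the barrier on each path? Does either pairing stand apart in its energy? Do the transition states differ in how far the new bonds have come, or in the charges on the reacting atoms?

The barriers come first. Unless something else is named, barriers are counted from the separated molecules and given in electronic energy, in the gas phase, at ωB97M-V/def2-TZVP//B3LYP-D3(BJ)/def2-SVP. For the two pairings, the barrier in electronic energy above the separated molecules at ωB97M-V/def2-TZVP//B3LYP-D3(BJ)/def2-SVP in the gas phase on path 1, 4.7 kcal/mol, and that on path 2, 4.3 kcal/mol, are about the same. Set directly against each other, the barrier in electronic energy above the separated molecules at ωB97M-V/def2-TZVP//B3LYP-D3(BJ)/def2-SVP in the gas phase of path 2 and that of path 1 lie 0.4 kcal/mol apart, which counts as about the same. For the fork as a whole, path 2 and path 1 lie too close to name a winner.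

What about the closed rings, with both new bonds in place? Here the calculation finds that the reaction energy in electronic energy between the separate, relaxed molecules of the two sides at ωB97M-V/def2-TZVP//B3LYP-D3(BJ)/def2-SVP in the gas phase on path 1, -77.2 kcal/mol, and that on path 2, -77.1 kcal/mol, are about the same.

The next question concerns the transition states themselves, where the reacting atoms of each path form a ring of five atoms. By bond order is meant the Wiberg bond order in the IAO basis, by charge the IAO charge, at B3LYP-D3(BJ)/def2-SVP. Along either path, C5-C8 drops to a single bond while the new bonds form. Where on the path does the saddle point stand? In the optimised structures, the transition state is early in both paths. Which of the new bonds of path 1 has come further, C7-C5 or N3-C8? The answer is that C7-C5 and N3-C8 are about equally far along at the transition state of path 1. Set side by side, the two paths are about the same in the mean share of their change in bond order that the two forming bonds have made and the synchronicity, all at the transition state.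

That leaves the charges on the four atoms that make the new bonds. At the ends of the chain, the calculation places N3 with a charge of -0.16 e at the transition state of path 1 and C7 with a charge of -0.09 e. The carbons of the double bond show C5 with a charge of -0.12 e and C8 with a charge of -0.15 e. The same four atoms, paired the other way, come next. The chain ends show N3 with a charge of -0.18 e at the transition state of path 2 and C7 with a charge of -0.06 e. The carbons of the double bond have C8 with a charge of -0.17 e and C5 with a charge of -0.12 e. Taking the trifluoromethyl-bearing atom across the two paths, the charge on C7 at the transition state of path 2, -0.06 e, is more positive than that at the transition state of path 1, -0.09 e.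

Two further barriers complete the comparison: the barrier in electronic energy above the separated molecules at B3LYP-D3(BJ)/def2-SVP in the gas phase on path 2, -2.5 kcal/mol, is lower than that on path 1, -1.2 kcal/mol.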